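`[CH:1]#[N+:9][S-:5].C[C:7](C)=[CH:4]c1ccco1>>C[C:7]1(C)[CH:1]=[N:9][S:5][C@H:4]1c1ccco1`

`C[C:1]#[N+:9][S-:5].C[C:7](C)=[CH:4]c1ccco1>>C[C:1]1=[N:9][S:5][C@@H:4](c2ccco2)[C:7]1(C)C`

As drawn, from left to right, either reaction is a 1,3-dipolar cycloaddition of a nitrile sulfide to an alkene.

The alkene is common to the hydrogen member and the methyl member: a carbon-carbon double bond, C7-C4, with two methyl groups on C7, and on C4 one hydrogen atom and a furan ring attached through the ring carbon next to oxygen. The nitrile sulfide in each member is an open chain of C1, N9 and S5, with a triple bond C1-N9, a formal positive charge on N9 and a formal negative charge on S5. The bond changes are also common to both members. Two new bonds form, C1-C7 and S5-C4. C7-C4 drops to a single bond, and C1-N9, triple in the nitrile sulfide, is double in the product. No bond breaks as drawn. The one group that differs is the substituent on C1: a hydrogen atom in the hydrogen member, a methyl group in the methyl member. It stands directly on a reacting atom, one end of the new bond C1-C7. Each product is a five-membered ring in which sulfur and nitrogen are neighbours. In that ring, C1 carries the varied group, C7 carries its two methyl groups, and C4 carries the furan ring.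

No lower barrier is named where the two lie within 1.0 kcal/mol; the numbers compared are electronic energies at B3LYP-D3(BJ)/def2-SVP; the two barriers have the same kind of zero: the separated molecules; one set of geometries, from the gas phase, serves both media.

The barriers in the gas phase are 5.9 kcal/mol for the hydrogen member and 8.4 kcal/mol for the methyl member; the hydrogen member's is the lower by 2.5 kcal/mol.

In a conductor-like polarizable continuum model of acetonitrile the calculation gives 7.8 kcal/mol for the hydrogen member and 11.7 kcal/mol for the methyl member; the hydrogen member's is the lower by 3.9 kcal/mol.

Set against the gas phase, the conductor-like model of acetonitrile moves the hydrogen member's barrier by +1.9 kcal/mol and the methyl member's by +3.3 kcal/mol: the gap (the methyl member's barrier less the hydrogen member's) goes from +2.5 kcal/mol to +3.9 kcal/mol and so moves by 1.4 kcal/mol.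

Across 522 counted pairs of 364 reactions in this class, a single barrier moves by a median of 2.9 kcal/mol, the gap of a pair by a median of 0.6 kcal/mol, signs left aside; eight of ten gaps stay within 1.2 kcal/mol; of the 284 pairs whose gap is called in the gas phase, the order in the conductor-like model of acetonitrile is the same in 235, the reverse in 1 and too close to call in 48; this pair is among those counted.

Where a further pair of the class comes in, the gap in the gas phase carries over to the conductor-like model of acetonitrile as it is, within 1.2 kcal/mol in eight cases of ten; against a gap's 0.6 kcal/mol, a barrier's own median move is 2.9 kcal/mol: twice as much or more; these numbers are on the change of medium alone, not on how true the continuum model is.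

This pair's gap moves by 1.4 kcal/mol, beyond the allowance of 1.2 kcal/mol; the hydrogen member has the lower barrier in the gas phase and in the conductor-like model of acetonitrile alike: the order holds.

How often such an estimate holds was counted on some computed cases of the class; for further cases it may hold less often.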